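Which bonds change in this step, and what margin belongs on the barrier of a further step of its class?

In `COC[CH2:4][C:9](C)(C)[Se@@:2](C)=[O:8]>>COC[CH:4]=[C:9](C)C.C[Se:2][OH:8]`, C9 carries two methyl groups and Se2, and its fourth bond goes to C4. C4 is a methylene carbon: it carries H4, another hydrogen and a methoxymethyl group. As drawn, from left to right, this step is a selenoxide syn elimination. Se2 carries a methyl group beside C9 and is drawn with a double bond to O8.

H4 passes from C4 to O8: the H4-C4 bond breaks and the H4-O8 bond forms. The C9-Se2 bond breaks in the same step, and C4-C9 rises to a double bond. One product, `COC[CH:4]=[C:9](C)C`, is an alkene with two methyl groups on C9, and with the methoxymethyl group and one hydrogen on C4. The other product, `C[Se:2][OH:8]`, holds Se2 with its methyl group and a single bond to O8, and O8 carries the former H4.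

A solvent model enters by single points alone, on the geometries optimised in the gas phase; the barriers told here are electronic energies, all at B3LYP-D3(BJ)/def2-SVP; each barrier stands above the reactant at its lowest located minimum. This step has a barrier of 18.9 kcal/mol in a conductor-like polarizable continuum model of acetonitrile and one of 18.4 kcal/mol in the SMD (solvation model based on density) continuum model of acetonitrile: a change of -0.5 kcal/mol. Taking the 148 counted steps of the class together, the shifts centre on a median of -0.4 kcal/mol, with eight of ten inside -0.7 kcal/mol to -0.1 kcal/mol; this step belongs to those counted and lies within that span. Turning to a further step of this class, take 0.4 kcal/mol off the value in the conductor-like model of acetonitrile, and the result estimates that step's barrier in the SMD model of acetonitrile; the margin on that is 0.3 kcal/mol, the span's greatest distance from the median; the margin tells how well the one model's barrier can stand in for the other's, nothing on either model's accuracy; the margin of this class is larger than half of its median shift (0.3 kcal/mol against 0.4 kcal/mol): in eight of ten counted steps the barrier shifts the same way, by -0.7 kcal/mol at one end and -0.1 kcal/mol at the other, so the class gives the direction and not the size. Taking this step as the case, 18.9 kcal/mol less 0.4 kcal/mol is 18.5 kcal/mol, while the SMD model of acetonitrile gives 18.4 kcal/mol, so that 0.1 kcal/mol lies between the two, inside the margin; without the 0.4 kcal/mol of the rule the gap is 0.5 kcal/mol. On the same geometries the more reliable ωB97M-V/def2-TZVP puts this step's gas-phase barrier 8.7 kcal/mol higher than B3LYP-D3(BJ)/def2-SVP does.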